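On the board we have `Br[C:2]#[N+:3][O-:1].O=C(C(F)(F)F)[C:7]1=[CH:9]CCC1>>O=C(C(F)(F)F)[C@@:7]12CCC[C@@H:9]1[C:2](Br)=[N:3][O:1]2`, and the bonds to make in it are C2-C9 and O1-C7. Nothing has to come apart entirely as drawn: C9-C7 drops to a single bond, C2-N3 drops from a triple to a double bond, and the five atoms C2, N3, O1, C7 and C9 close a ring at the transition state.

Let us look at the two partners on their own. In every member one partner is the same molecule, `[O-:1][N+:3]#[C:2]Br`: bromine sits on C2, C2 is joined to N3, and N3 is joined to O1, with a formal plus charge on N3 and a formal minus charge on O1. The other partner is a ring of five carbons with one double bond, C9-C7. C9 carries a hydrogen, and C7 carries the group that we vary. That group therefore stands directly on a reacting atom, the one that takes up O1.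

Seven groups go on C7, and we can sort them as drawn. The trifluoroacetyl group in `O=C([C:7]1=[CH:9]CCC1)C(F)(F)F` puts a carbonyl carbon on C7, and that carbon also bears a trifluoromethyl group. The 1,3-dioxolan-2-yl group in `[CH:9]1=[C:7](C2OCCO2)CCC1` puts on C7 a saturated ring carbon that stands between two oxygens. The other five are unsaturated rings joined to C7 through a ring carbon. Two have five ring atoms with one oxygen, `[CH:9]1=[C:7](c2ccco2)CCC1` and `[CH:9]1=[C:7](c2ccoc2)CCC1`, and three have six ring atoms with one nitrogen, `[CH:9]1=[C:7](c2ccccn2)CCC1`, `[CH:9]1=[C:7](c2cccnc2)CCC1` and `[CH:9]1=[C:7](c2ccncc2)CCC1`. In the 2-furyl and 2-pyridyl groups the oxygen or nitrogen stands next to the carbon bound to C7. In the 3-furyl and 3-pyridyl groups one ring atom lies between them, and in the 4-pyridyl group two ring atoms lie between them on either side.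

So what are our questions? How high is the climb for each group, and what else changes from member to member along with it?

Unless something else is named, an energy here is an electronic energy at ωB97M-V/def2-TZVP on geometries from B3LYP-D3(BJ)/def2-SVP in the gas phase and a barrier is counted from the separated molecules. We put the trifluoroacetyl and 3-furyl groups next to each other: the barrier in electronic energy above the separated molecules at ωB97M-V/def2-TZVP//B3LYP-D3(BJ)/def2-SVP in the gas phase for the 3-furyl member, 8.8 kcal/mol, is higher than that for the trifluoroacetyl member, 7.6 kcal/mol. Among the rings with their oxygen or nitrogen next to the carbon on C7, the barrier in electronic energy above the separated molecules at ωB97M-V/def2-TZVP//B3LYP-D3(BJ)/def2-SVP in the gas phase for the 2-furyl member, 8.5 kcal/mol, is higher than that for the 2-pyridyl member, 7.0 kcal/mol. Now we pair the 3-pyridyl and 1,3-dioxolan-2-yl groups: the barrier in electronic energy above the separated molecules at ωB97M-V/def2-TZVP//B3LYP-D3(BJ)/def2-SVP in the gas phase for the 3-pyridyl member, 8.0 kcal/mol, and that for the 1,3-dioxolan-2-yl member, 7.8 kcal/mol, are about the same. The 4-pyridyl group remains, with a barrier of 8.0 kcal/mol in electronic energy above the separated molecules at ωB97M-V/def2-TZVP//B3LYP-D3(BJ)/def2-SVP in the gas phase for the 4-pyridyl member. Over all seven groups the calculation spans a range of 1.8 kcal/mol between the lowest and the highest value of the barrier in electronic energy above the separated molecules at ωB97M-V/def2-TZVP//B3LYP-D3(BJ)/def2-SVP in the gas phase in the series.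

Does the reaction energy change from member to member along with the barrier? In rising order of the reaction energy in electronic energy between the separate, relaxed molecules of the two sides at ωB97M-V/def2-TZVP//B3LYP-D3(BJ)/def2-SVP in the gas phase: the 1,3-dioxolan-2-yl member, -65.3 kcal/mol; the 2-pyridyl member, -62.7 kcal/mol; the 3-pyridyl member, -60.5 kcal/mol, and the 4-pyridyl member, -60.3 kcal/mol, and the 3-furyl member, -60.1 kcal/mol, about the same; the 2-furyl member, -58.8 kcal/mol; the trifluoroacetyl member, -56.0 kcal/mol. Across the series the barrier in electronic energy above the separated molecules at ωB97M-V/def2-TZVP//B3LYP-D3(BJ)/def2-SVP in the gas phase shows no usable straight-line relation with the reaction energy in electronic energy between the separate, relaxed molecules of the two sides at ωB97M-V/def2-TZVP//B3LYP-D3(BJ)/def2-SVP in the gas phase.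

Let us turn to the geometry of the crossing point itself, and to how far the new bonds have come there. Bond orders are Wiberg bond orders in the IAO basis, at B3LYP-D3(BJ)/def2-SVP. The transition state is early in all seven members. We take the two groups that are joined to C7 through a carbon outside any unsaturated ring. C2-C9 has covered 27% of the way to its product bond order at the transition state of the trifluoroacetyl member, and O1-C7 has covered 15% of the way to its product bond order. C2-C9 has covered 23% of the way to its product bond order at the transition state of the 1,3-dioxolan-2-yl member, and O1-C7 has covered 17% of the way to its product bond order.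

And the distances across those two new bonds? The optimised structures have 2.22 Å for C2-C9 and 2.51 Å for O1-C7 at the transition state of the trifluoroacetyl member, and beside it 2.30 Å for C2-C9 and 2.47 Å for O1-C7 at the transition state of the 1,3-dioxolan-2-yl member. For a ring group on C7 we write up 2.25 Å for C2-C9 and 2.66 Å for O1-C7 at the transition state of the 2-furyl member.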